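Student: Which number is "the barrier" for this step, and how high is it?

Tutor: Start with the drawing: `F/[CH:7]=[CH:1]/[CH:2]=[CH2:6].CC(=O)OC[CH:9]=[O:4]>>CC(=O)OC[C@H:9]1[CH2:6][CH:2]=[CH:1][C@@H:7](F)[O:4]1`. On the left, C7 carries the fluorine at one end of the four-carbon chain, and C6 is the methylene end at the other. C9 is the aldehyde carbon, doubly bonded to O4 and carrying the acetoxymethyl group. Two bonds form, C6-C9 and C7-O4, and a six-membered ring closes. C2-C1 rises to a double bond, while C6-C2, C1-C7 and C9-O4 each drop to a single bond.

As drawn, from left to right, this step is a hetero-Diels-Alder reaction of a diene with a heterodienophile.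

One would expect a carbonyl partner to react reluctantly with no catalyst present. The forecaster reasoned that the carbonyl pi bond was short and strong and that the orbital mismatch was larger than for an alkene partner. It expected a barrier above that of a comparable all-carbon case. The forecaster assumed that neither the fluorine nor the remote ester side chain would help much. The forecaster reasoned that turning two pi bonds into two sigma bonds would release energy, but it thought a carbonyl pi bond was worth more than an alkene pi bond. It expected a smaller gain than in an all-carbon case.

Now we fix a convention: the level is ωB97M-V/def2-TZVP//B3LYP-D3(BJ)/def2-SVP in the gas phase, the energies are given in electronic energy and a barrier is counted from the separated molecules, unless something else is named. The calculation gives a 19.8 kcal/mol barrier at ωB97M-V/def2-TZVP//B3LYP-D3(BJ)/def2-SVP in the gas phase, in electronic energy, above the separated molecules. The blind forecast of 28.0 kcal/mol for the barrier in electronic energy above the separated molecules at ωB97M-V/def2-TZVP//B3LYP-D3(BJ)/def2-SVP in the gas phase proved 8.2 kcal/mol too high.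

Now take the kinds of energy in turn. Zero-point energy brings us to a 22.2 kcal/mol barrier at ωB97M-V/def2-TZVP//B3LYP-D3(BJ)/def2-SVP in the gas phase, in electronic energy with zero-point energy, above the separated molecules. Enthalpy comes next, with a 21.1 kcal/mol barrier at ωB97M-V/def2-TZVP//B3LYP-D3(BJ)/def2-SVP in the gas phase, in enthalpy, above the separated molecules.

The free energy of activation is the free-energy difference between the saddle point and the separated molecules at a stated temperature and standard state, the quantity that enters a rate expression.

That kind of barrier appears as a 35.6 kcal/mol barrier at ωB97M-V/def2-TZVP//B3LYP-D3(BJ)/def2-SVP in the gas phase, in free energy (harmonic, 1 atm), above the separated molecules. Changing the treatment of the low modes gives a 36.2 kcal/mol barrier at ωB97M-V/def2-TZVP//B3LYP-D3(BJ)/def2-SVP in the gas phase, in free energy (low modes after Grimme, 1 atm), above the separated molecules. Changing the standard state gives a 33.7 kcal/mol barrier at ωB97M-V/def2-TZVP//B3LYP-D3(BJ)/def2-SVP in the gas phase, in free energy (harmonic, 1 M), above the separated molecules. Changing both gives a 34.3 kcal/mol barrier at ωB97M-V/def2-TZVP//B3LYP-D3(BJ)/def2-SVP in the gas phase, in free energy (low modes after Grimme, 1 M), above the separated molecules.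

The method is the next thing to vary. Keeping the structures of the saddle point and of the minima on both sides as B3LYP-D3(BJ)/def2-SVP gave them, the barrier in electronic energy above the separated molecules in the gas phase is 14.0 kcal/mol at B3LYP-D3(BJ)/def2-SVP, 21.1 kcal/mol at B3LYP/6-31G(d), 15.1 kcal/mol at PBE0-D3(BJ)/def2-TZVP, 19.7 kcal/mol at ωB97X-D/6-311+G(d,p) and 19.8 kcal/mol at ωB97M-V/def2-TZVP. Step by step, in electronic energy in the gas phase, the change from B3LYP-D3(BJ)/def2-SVP to B3LYP/6-31G(d)//B3LYP-D3(BJ)/def2-SVP raises the barrier, counted from the separated molecules, by 7.1 kcal/mol. Likewise, in electronic energy in the gas phase, the change from B3LYP-D3(BJ)/def2-SVP to PBE0-D3(BJ)/def2-TZVP//B3LYP-D3(BJ)/def2-SVP raises the barrier, counted from the separated molecules, by 1.1 kcal/mol. Finally, in electronic energy in the gas phase, the change from B3LYP-D3(BJ)/def2-SVP to ωB97X-D/6-311+G(d,p)//B3LYP-D3(BJ)/def2-SVP raises the barrier, counted from the separated molecules, by 5.7 kcal/mol.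

Solvent comes last. The barrier, counted from the separated molecules, rises by 1.5 kcal/mol on the way from the gas phase into a conductor-like polarizable continuum model of toluene, at B3LYP-D3(BJ)/def2-SVP, in electronic energy, and the barrier, counted from the separated molecules, rises by 1.4 kcal/mol on the way from the gas phase into the SMD (solvation model based on density) continuum model of toluene, at B3LYP-D3(BJ)/def2-SVP, in electronic energy. For the other solvent, the barrier, counted from the separated molecules, rises by 2.7 kcal/mol on the way from the gas phase into a conductor-like polarizable continuum model of acetonitrile, at B3LYP-D3(BJ)/def2-SVP, in electronic energy, and the barrier, counted from the separated molecules, rises by 2.4 kcal/mol on the way from the gas phase into the SMD (solvation model based on density) continuum model of acetonitrile, at B3LYP-D3(BJ)/def2-SVP, in electronic energy.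

As for where the step ends, the blind forecast of -18.0 kcal/mol for the reaction energy in electronic energy between the separate, relaxed molecules of the two sides at ωB97M-V/def2-TZVP//B3LYP-D3(BJ)/def2-SVP in the gas phase proved 18.6 kcal/mol too high. The step shows a -36.6 kcal/mol reaction energy at ωB97M-V/def2-TZVP//B3LYP-D3(BJ)/def2-SVP in the gas phase, in electronic energy, between the separate, relaxed molecules of the two sides. It also shows a -32.6 kcal/mol reaction energy at B3LYP-D3(BJ)/def2-SVP in the gas phase, in electronic energy, between the minima at the two ends of the path. It likewise shows a -35.4 kcal/mol reaction energy at ωB97M-V/def2-TZVP//B3LYP-D3(BJ)/def2-SVP in the gas phase, in electronic energy, between the minima at the two ends of the path.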